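In the reaction `C[C:9]([O:6][CH2:1][C:8](OC(F)(F)F)=[CH2:5])=[S:2]>>C[C:9](=[O:6])[S:2][CH2:5][C:8](OC(F)(F)F)=[CH2:1]`, a methyl group sits on C9 and a trifluoromethoxy group sits on C8. The step drawn here, read from left to right, is a [3,3] rearrangement of an O-allylic thiono compound to the S-allylic thiolo compound, drawn as one step. In the reactant, C9 is doubly bonded to S2 and singly bonded to O6, and S2 has no other partner. O6 is bonded to the methylene carbon C1, which is joined to C8. C8 is doubly bonded to the terminal methylene carbon C5, and C1 and C5 each carry two hydrogens. Between reactant and product, the S2-C5 bond forms and the O6-C1 bond breaks. C9-O6 rises to a double bond, and S2-C9 drops to a single bond. C1-C8 rises to a double bond, and C8-C5 drops to a single bond. In the product, C1 is the terminal methylene carbon, and C5 is the methylene carbon that links S2 to C8. At the saddle point, the reacting atoms form a ring of six atoms with a chair shape. No structure was relaxed in a solvent model: each such model acts on the gas-phase geometries as they are; the barriers told here are electronic energies, all at B3LYP-D3(BJ)/def2-SVP; every barrier is taken from the reactant at its lowest located minimum. This step's barrier is 32.6 kcal/mol in the gas phase and 29.5 kcal/mol in a conductor-like polarizable continuum model of acetonitrile, a shift of -3.1 kcal/mol with the change of medium. Across the 367 steps counted in this class, the shift of the barrier has -1.6 kcal/mol as its median and -2.5 kcal/mol to -0.5 kcal/mol as the span of eight in ten; this step belongs to those counted and lies below that span. Should a further step of the class come up, the class's rule gives that step's barrier in the conductor-like model of acetonitrile as the one in the gas phase less 1.6 kcal/mol, plus or minus 1.1 kcal/mol, the span's greatest distance from the median; the margin is on the shift alone, not on how true the continuum model is; with 1.1 kcal/mol of margin on 1.6 kcal/mol, eight cases of ten share the sign of the shift, while its size runs from -2.5 kcal/mol to -0.5 kcal/mol. Taking this step as the case, 32.6 kcal/mol less 1.6 kcal/mol is 31.0 kcal/mol, beside 29.5 kcal/mol computed in the conductor-like model of acetonitrile; the gap, 1.5 kcal/mol, lies outside the margin; the barrier in the gas phase, left as it is, lies 3.1 kcal/mol from the value computed in the conductor-like model of acetonitrile.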